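Study note on one step, to reread later: `c1cc(-c2ncco2)cc([C:7]2=[CH:8][C:1](=[O:10])[C:4](=[O:3])[O:2]2)c1>>c1cc(-c2ncco2)cc([C:7]([CH:8]=[C:1]=[O:10])=[O:2])c1.[C-:4]#[O+:3]`.

The forecaster pictured C4 walking off with its oxygen O3 in one uneven motion. As drawn, from left to right, this step is a loss of carbon monoxide from a furan-2,3-dione to an alpha-oxoketene.

Reading the drawing comes next. The ring has five atoms: O2, C4, C1, C8 and C7. C4 carries O3, C1 carries O10, and C7 carries the aryl ring with the oxazole on it. O2-C4 and C4-C1 break, so the ring opens and C4 leaves with O3. The carbon monoxide is made of those two atoms, and the organic product keeps all the others. In that product O2-C7 rises to a double bond, C8-C7 drops to a single bond, and C1-C8 rises to a double bond, with C1 as the central ketene carbon bearing O10, while in the carbon monoxide C4-O3 rises to a triple bond.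

Now the forecast for height and shape. The forecaster reasoned that two sigma bonds had to go in the same event, and that this would set the height of the climb. The forecaster thought the bond between the two carbonyl carbons was weak from the start, but it argued that electrons released from O2-C4 could flow into the aryl-conjugated carbon-carbon double bond and on to O10. It concluded that O2-C4 should be stretched further than C4-C1. The forecaster judged that both bonds would still be far from broken, and that the fragments would still interact strongly. The transition state should therefore sit at the centre of the path.

What does the ring look like before anything moves? It starts out with O2-C4 at 1.39 Å at the reactant end of the path and C4-C1 at 1.56 Å.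

How far do the two ring bonds stretch on the way up? The optimised structure has O2-C4 at 2.07 Å at the transition state. The forecast of 2.05 Å for O2-C4 came out 0.02 Å too short, which counts as a hit. On the carbon side stands C4-C1 at 2.07 Å. The forecast of 1.85 Å for C4-C1 came out 0.22 Å too short.

Which bond carries the motion across the saddle? The structure has a single imaginary frequency of 269i cm-1, and of the stretching of the two breaking bonds in the imaginary mode, C4-C1 makes up 65%.

On to the bonding itself: by bond order is meant the Wiberg bond order in the IAO basis, by charge the IAO charge, at B3LYP-D3(BJ)/def2-SVP. For the two ring bonds that go, the bond order of C4-C1 at the transition state, 0.36, is larger than that of O2-C4, 0.25. Around the ring the saddle point carries O2-C7 with a bond order of 1.55 at the transition state, C1-C8 with a bond order of 1.44 and C8-C7 with a bond order of 1.21. The two carbonyl groups show C4-O3 with a bond order of 2.39 and O10-C1 with a bond order of 1.95.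

What about the electrons? The reacting atoms begin with O2 with a charge of -0.32 e at the reactant end of the path, C4 with a charge of 0.47 e and C1 with a charge of 0.29 e. They arrive at O2 with a charge of -0.42 e at the transition state, C4 with a charge of 0.27 e and C1 with a charge of 0.43 e.

How far along is the step at the saddle point? O2-C4 stands at 75% of its change in bond order, and C4-C1 stands at 59% of its change in bond order. On average the two breaking bonds stand at 67% of their change in bond order. The blind forecast that the transition state would be central does not hold: the saddle point is late.

Turning to the sequence, the path runs in one stage, and along the path O2-C4 changes before C4-C1. O2-C4 is further along than C4-C1 at the transition state.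

That leaves the energy. What follows is electronic energy at ωB97M-V/def2-TZVP on geometries from B3LYP-D3(BJ)/def2-SVP in the gas phase wherever nothing else is named, with each barrier counted from the minimum at the reactant end of the path. The step as a whole comes with a reaction energy in electronic energy between the minima at the two ends of the path at ωB97M-V/def2-TZVP//B3LYP-D3(BJ)/def2-SVP in the gas phase that comes to 12.0 kcal/mol. Now the climb: keeping the structures of the saddle point and of the minima on both sides as B3LYP-D3(BJ)/def2-SVP gave them, the barrier in electronic energy above the minimum at the reactant end of the path in the gas phase is 28.1 kcal/mol at B3LYP-D3(BJ)/def2-SVP, 27.4 kcal/mol at B3LYP/6-31G(d), 29.1 kcal/mol at ωB97X-D/6-311+G(d,p), 29.8 kcal/mol at ωB97X-D/def2-TZVP and 27.9 kcal/mol at ωB97M-V/def2-TZVP. The blind forecast of 31.0 kcal/mol for the barrier in electronic energy above the minimum at the reactant end of the path at ωB97M-V/def2-TZVP//B3LYP-D3(BJ)/def2-SVP in the gas phase came out 3.1 kcal/mol too high.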